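`[CH2:5]=[N+:1]=[N-:2].COC(=O)[CH:3]=[C:8](C)C>>COC(=O)[C@@H:3]1[CH2:5][N:1]=[N:2][C:8]1(C)C`

`[CH2:5]=[N+:1]=[N-:2].CC(=O)O[CH:3]=[C:8](C)C>>CC(=O)O[C@H:3]1[CH2:5][N:1]=[N:2][C:8]1(C)C`

Each of the two reactions drawn here, read from left to right, is a 1,3-dipolar cycloaddition of a diazo compound to an alkene.

Same in both: the dipole is diazomethane, with C5 as its methylene end, N1 in the middle carrying the formal plus charge, and N2 at the terminus carrying the formal minus charge. Same alkene core too: C3 holds one hydrogen, C8 holds two methyl groups, and a double bond joins them. Two bonds form in both reactions: C5-C3 and N2-C8. C5-N1 drops to a single bond, and so does C3-C8. As drawn, no two bonded atoms separate, so nothing breaks outright.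

The one change is the group on C3. In the methoxycarbonyl member, C3 is bonded to the carbonyl carbon of a methyl ester, and the alkene partner is an unsaturated ester. In the acetoxy member, C3 is bonded to the oxygen of an acetate, and the partner is an enol acetate. Either way the group sits directly on an atom that gains a bond, with C8 as its neighbour.

Each product is a ring of five atoms, running C3, C5, N1, N2, C8, with a double bond between N1 and N2. C8 keeps both methyl groups; C3 keeps its group and is a stereocentre as drawn.

The two barriers have one kind of zero: the separated molecules; one set of geometries, from B3LYP-D3(BJ)/def2-SVP, serves both levels; two barriers that lie 1.0 kcal/mol or less apart count as too close to call; every barrier below is an electronic energy in the gas phase.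

At M06-2X/def2-TZVP the calculation gives 17.5 kcal/mol for the methoxycarbonyl member and 19.8 kcal/mol for the acetoxy member; between the two lies a gap of 2.3 kcal/mol, the methoxycarbonyl member being the lower.

At ωB97M-V/def2-TZVP one finds a barrier of 16.2 kcal/mol for the methoxycarbonyl member and of 18.4 kcal/mol for the acetoxy member, a gap of 2.2 kcal/mol with the methoxycarbonyl member as the lower.

Between M06-2X/def2-TZVP and ωB97M-V/def2-TZVP the two barriers move by -1.3 kcal/mol (the methoxycarbonyl member) and -1.4 kcal/mol (the acetoxy member); the acetoxy member's barrier less the methoxycarbonyl member's makes a gap of +2.3 kcal/mol before the change and of +2.2 kcal/mol after, a move of 0.1 kcal/mol.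

Across 131 counted pairs of 148 reactions in this class, a single barrier moves by a median of 1.2 kcal/mol, the gap of a pair by a median of 0.3 kcal/mol, signs left aside; eight of ten gaps keep within 0.6 kcal/mol; where the gap is called at M06-2X/def2-TZVP, in 109 pairs, the order holds at ωB97M-V/def2-TZVP in 108, turns in none and is too close to call in 1; this pair is among those counted.

With a further pair of the class in view, the gap at M06-2X/def2-TZVP carries over to ωB97M-V/def2-TZVP as it is, within 0.6 kcal/mol in eight cases of ten; a single barrier is another matter: its median move, 1.2 kcal/mol, is at least twice the gap's, 0.3 kcal/mol; these numbers are on the change of level alone, not on how true either level is.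

This pair's own move of the gap, 0.1 kcal/mol, lies within the 0.6 kcal/mol of eight in ten; the pair's order holds: the methoxycarbonyl member has the lower barrier at M06-2X/def2-TZVP and at ωB97M-V/def2-TZVP.

How often such an estimate holds was counted on some computed cases of the class; for further cases it may hold less often.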